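`O=[C:6]1[C@H:2]2[C@@H](c3ccco3)C[C@H:7]([CH:4]=[CH:9]2)[O:5]1`

Two bonds have to break in this reaction, C2-C6 and C7-O5: `O=[C:6]1[C@H:2]2[C@@H](c3ccco3)C[C@H:7]([CH:4]=[CH:9]2)[O:5]1>>O=[C:6]=[O:5].c1coc([C@H]2C[CH:7]=[CH:4][CH:9]=[CH:2]2)c1`. As drawn, from left to right, this step is a retro-Diels-Alder loss of carbon dioxide from the bicyclic adduct of a 2-pyrone and an alkene.

The reactant, `O=[C:6]1[O:5][C@H:7]2[CH:4]=[CH:9][C@@H:2]1[C@@H](c1ccco1)C2`, is a bridged lactone with C2 and C7 as its bridgeheads, each carrying one hydrogen. Three bridges run between these two atoms. One is the lactone bridge, in which C6 bears the carbonyl oxygen and is joined to O5. The second is the alkene bridge, C9 and C4. The third has two unlabelled carbons, a methine on C2 and a methylene on C7, and the methine carries a furan ring, joined through the carbon next to the furan oxygen. On the product side stand two molecules. One is carbon dioxide, `O=[C:6]=[O:5]`, made up of C6, O5 and the former carbonyl oxygen. The other is `[CH:4]1=[CH:7]C[C@H](c2ccco2)[CH:2]=[CH:9]1`, a six-membered carbon ring with two double bonds and the furan ring on its saturated methine carbon. No atoms that were apart in the reactant become bonded. O5-C6 rises to a double bond. In the carbon ring, C2-C9 and C4-C7 each rise to a double bond, and C9-C4 drops to a single bond.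

All energies are electronic energies in the gas phase; one set of geometries, optimised at B3LYP-D3(BJ)/def2-SVP, serves both levels; by reaction energy is meant the difference between the separate, relaxed molecules of the two sides. For this step the calculation gives a reaction energy of -3.4 kcal/mol at B3LYP-D3(BJ)/def2-SVP and of -9.9 kcal/mol at B3LYP-D3(BJ)/def2-TZVP; the shift is -6.5 kcal/mol. Over 384 counted steps of this class, the same change of level shifts the reaction energy by -6.7 kcal/mol in the median, by -7.5 kcal/mol to -6.2 kcal/mol in eight of ten; this step, one of those counted, lies inside that span. Given a further step of the class, take 6.7 kcal/mol off the value at B3LYP-D3(BJ)/def2-SVP, and the result estimates that step's reaction energy at B3LYP-D3(BJ)/def2-TZVP, usually to within 0.8 kcal/mol (how far that span reaches from its median); it is the shift's spread that the margin measures: how near either level comes to the true value is another matter. Worked on this step, -3.4 kcal/mol less 6.7 kcal/mol makes -10.1 kcal/mol, where B3LYP-D3(BJ)/def2-TZVP gives -9.9 kcal/mol; the difference, 0.2 kcal/mol, is inside the margin.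

How often such an estimate holds was counted on some computed cases of the class; for further cases it may hold less often.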